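Which bonds change in the step `C[C:2](=O)[CH2:9]/[C:4](C)=[N:6]/N>>C[C:2](=O)[N:6](N)[C:4](C)=[CH2:9]`, and what barrier does the calculation give for it?

C2-N6 has to be made and C9-C2 has to be broken. A class means here the same pattern of bonds that form, break or change their order, between the same elements; its members are steps of two public data sets, computed anew.

The reactant is an open chain that holds a ketone and a hydrazone, with one methylene group, C9, between them. C2 is the ketone carbon: it bears a methyl group and the carbonyl oxygen, and its remaining bond goes to C9. C9 bears two hydrogens and links C2 to C4. C4 is the hydrazone carbon: it bears a methyl group, is bonded to C9, and carries the double bond to N6. N6 bears a terminal amino group and has no bond to C2 in the reactant. Neither atom of the new bond carries a formal charge, and the molecule as drawn is neutral.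

C2 with its methyl group and its oxygen makes up an acetyl group, and this group passes from C9 to N6. C9-C4 rises to a double bond and C4-N6 drops to a single bond in the same step. The two hydrogens on C9 stay where they are, and the carbon-oxygen double bond at C2 and the bond from N6 to the amino nitrogen stand unchanged on both sides. At the saddle point the reacting atoms C2, C9, C4 and N6 form a ring of four atoms. The product is a hydrazide: N6 now bears the acetyl group, the amino group and C4, and C9 is a methylene end on C4, which keeps its methyl group.

Gas phase, electronic energies, barriers from the minimum at the reactant end of the path; the geometries come from B3LYP-D3(BJ)/def2-SVP. This step's barrier reads 53.0 kcal/mol at M06-2X/def2-TZVP and 52.3 kcal/mol at ωB97M-V/def2-TZVP, a move by -0.7 kcal/mol. Eight of ten of the 282 steps of its class computed alike show a move between -0.8 kcal/mol and +1.0 kcal/mol, with a median of -0.1 kcal/mol: this step lies inside that span. Between M06-2X/def2-TZVP and ωB97M-V/def2-TZVP the class's median move is small, -0.1 kcal/mol: on a next step of this class computed alike it is the allowance that counts: 1.1 kcal/mol around the barrier at M06-2X/def2-TZVP with the median added, as in eight of ten or more of these steps. For this step the sum is 52.9 kcal/mol and the barrier at ωB97M-V/def2-TZVP 52.3 kcal/mol: 0.6 kcal/mol apart, within the allowance; with nothing added the two barriers lie 0.7 kcal/mol apart; this step is itself among the 282 steps counted.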